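Student: Which bonds change in `CO[CH:3](OC)[c:2]1[n:7][o:9][c:6](=O)[o:5]1>>CO[CH:3](OC)[N:7]=[C:2]=[O:5].O=[C:6]=[O:9]`, and what margin belongs on the calculated energy of a further step of its class?

Tutor: One bond has to be made and three have to be broken: C3-N7 forms, and C3-C2, N7-O9 and C6-O5 break. As drawn, from left to right, this step is a loss of carbon dioxide from a dioxazolone to an isocyanate (the Lossen type). On the left stands one molecule, built on a five-membered ring of C2, N7, O9, C6 and O5. C2 is the ring carbon between N7 and O5, and it bears C3 outside the ring. C3 carries one hydrogen and two methoxy groups. C6 lies between O9 and O5 and carries a carbonyl oxygen outside the ring. On the right stand two separate molecules. One is the isocyanate, in which C3, N7, C2 and O5 form an open chain: C3 leaves C2 and passes to N7, and C2-O5 rises to a double bond. The other is carbon dioxide, made of C6, O9 and the carbonyl oxygen, and O9-C6 rises to a double bond. The ring is gone on the right, and its five atoms now stand in two molecules.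

One set of geometries, optimised at B3LYP-D3(BJ)/def2-SVP, serves both levels; a reaction energy is the difference between the separate, relaxed molecules of the two sides; the energies are electronic, in the gas phase. This step's reaction energy is -52.6 kcal/mol at B3LYP/def2-SVP and -49.2 kcal/mol at B3LYP-D3(BJ)/def2-SVP: the reaction energy shifts by +3.4 kcal/mol. In this class, with 256 steps counted, the median shift is +3.5 kcal/mol, with eight of ten between +3.2 kcal/mol and +4.2 kcal/mol; this step is among those counted and lies inside that span. With a further step of this class in hand, its reaction energy at B3LYP/def2-SVP plus 3.5 kcal/mol stands for the one at B3LYP-D3(BJ)/def2-SVP; the margin is 0.7 kcal/mol, that span's farthest reach from its median; it is the shift's spread that the margin measures: how near either level comes to the true value is another matter. This step by the rule: -52.6 kcal/mol plus 3.5 kcal/mol comes to -49.1 kcal/mol; at B3LYP-D3(BJ)/def2-SVP the calculation gives -49.2 kcal/mol, 0.1 kcal/mol away, inside the margin.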